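We begin with the bonds that have to be made and broken, and you read them off the atom labels of this reaction: `[CH3:7][OH:6].COC[N:8]=[CH2:4]>>[CH2:7]=[O:6].COC[NH:8][CH3:4]`. The step drawn here, read from left to right, is an uncatalysed transfer of two hydrogens from an alcohol to an imine.

Which bonds, then? Two bonds form, H7-C4 and H6-N8, and two break, H7-C7 and O6-H6. You see H7 bound to one carbon on the left and to another carbon on the right, while H6 is bound to oxygen on the left and to nitrogen on the right.

What are the two molecules? On the left stands methanol, `[CH3:7][OH:6]`. Its carbon, C7, bears three hydrogens, H7 among them, and O6. Its oxygen, O6, bears C7 and H6 and nothing else. The partner is the imine `[CH2:4]=[N:8]COC`, whose double bond joins C4 and N8. And C4? It is a methylene end: beside N8 it bears two hydrogens and no other group. What sits on N8? It carries one substituent, the methoxymethyl group: a methylene carbon bound to N8, then an oxygen, then a methyl group. None of the bonds in that group changes between the two sides.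

What is new on the right? You get formaldehyde, `[CH2:7]=[O:6]`, where C7-O6 rises to a double bond, and the amine `[CH3:4][NH:8]COC`, where C4-N8 drops to a single bond, C4 is a methyl carbon and N8 bears the former H6.

Barriers from the separated molecules, in electronic energy, in the gas phase, on geometries optimised at B3LYP-D3(BJ)/def2-SVP. Between B3LYP/def2-SVP and B3LYP-D3(BJ)/def2-SVP this step's barrier moves by -4.5 kcal/mol: from 23.5 kcal/mol to 19.0 kcal/mol. Among the 92 steps of its class computed alike the median move is -6.3 kcal/mol; between -7.8 kcal/mol and -5.1 kcal/mol lie eight of ten: this step lies over the upper end of that span. A next step of this class computed alike: its barrier at B3LYP/def2-SVP plus the class's median, give or take 1.5 kcal/mol, is what to expect at B3LYP-D3(BJ)/def2-SVP: it held in eight of ten or more of these steps. On this step itself 23.5 kcal/mol with the median added gives 17.2 kcal/mol, 1.8 kcal/mol from the 19.0 kcal/mol at B3LYP-D3(BJ)/def2-SVP: outside that allowance; with nothing added the two barriers lie 4.5 kcal/mol apart; this step is one of the 92 steps counted. This step's barrier is better taken from ωB97M-V/def2-TZVP, which on the same geometries gives 29.6 kcal/mol.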